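Question: for the fragmentation `O=[C:6]1[NH:8][CH2:2]C[CH2:4]1>>C1[CH2:4][CH2:2]1.O=[C:6]=[NH:8]`, how high is the barrier, how long are the changing bonds at the saddle point, and where between the two sides does the transition state stand?

On seeing the structures, the forecaster thought of a five-membered ring that has to be opened at two bonds while a third bond is made. The drawn structures show this much. The reactant `O=[C:6]1[NH:8][CH2:2]C[CH2:4]1` is a ring of five atoms, four carbons and one nitrogen, with an oxygen double-bonded to C6. In that ring C2-N8 breaks and C6-C4 breaks. C4-C2 forms, so the three methylene carbons make up the three-membered ring of `C1[CH2:4][CH2:2]1`. C6 keeps its oxygen and N8, and these atoms make up `O=[C:6]=[NH:8]`. The four reacting atoms C2, C4, C6 and N8 form a ring of four atoms at the transition state.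

The forecaster reasoned that two single bonds are given up for one single bond in a small ring plus one new pi bond. It thought that the products would therefore lie above the reactant in energy, and it inferred that the transition state should look like the products. The forecaster judged the closing of a bond between two carbons in a one-three relation to be geometrically awkward and disfavoured by the orbitals, and it expected this to demand very high energy. For the geometry, the forecaster expected the new carbon-carbon contact to be still distant from its final length. It expected the breaking bond from the carbonyl carbon to the methylene carbon to be stretched even beyond that.

Now the geometry that the calculation gives. In the reactant the two ring bonds that break show a C6-C4 distance of 1.52 Å in the reactant as the data set optimised it and a C2-N8 distance of 1.45 Å. The saddle point has lengths of 1.98 Å for C4-C2 and 1.64 Å for C6-C4 and 2.49 Å for C2-N8 at the transition state. For the new bond the calculation gives a C4-C2 distance of 1.50 Å in the products as the data set optimised them together. Setting the two carbon-carbon contacts of the saddle point side by side: C4-C2 at the transition state, 1.98 Å, is longer than C6-C4, 1.64 Å.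

How far has each bond changed at the saddle point? A word on the quantities used for this: the bond orders are of Wiberg's kind, in the IAO basis and the charges are IAO charges, at B3LYP-D3(BJ)/def2-SVP on the data set's geometries. At the saddle point the calculation finds a C4-C2 bond order of 0.30 at the transition state, a C6-C4 bond order of 0.75 and a C2-N8 bond order of 0.21. For the fourth bond of the reacting ring the calculation finds a C6-N8 bond order of 1.45. Expressed as shares of the whole change: C2-N8 has made 79% of its change in bond order, while C4-C2 has made 30% of its change in bond order, and C6-C4 has made 21% of its change in bond order. On the two breaking bonds: C2-N8 is further along than C6-C4 at the transition state. On the carbon-nitrogen bond and the new bond: at the transition state, C4-C2 is less advanced than C2-N8. As an average, the three forming and breaking bonds have made 43% of their change in bond order on average at the transition state, and the calculation assigns a synchronicity of 0.59 at the transition state. The charges tell where the electrons of the carbon-nitrogen bond are found. For the nitrogen the calculation gives a charge of -0.34 e on N8 in the reactant as the data set optimised it and a charge of -0.59 e on N8 at the transition state. For its former partner it gives a charge of -0.13 e on C2 in the reactant as the data set optimised it and a charge of -0.05 e on C2 at the transition state.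

The energies need a convention: the level is ωB97X-D3/def2-TZVP in the gas phase and the energies are given in electronic energy, unless something else is named; a barrier is counted from the reactant as the data set optimised it. The energies at ωB97X-D3/def2-TZVP are those of the data set of Grambow, Pattanaik and Green; the set checked that the motion of the imaginary mode fits the bonds that change and reports no path followed down from the saddle point; bond orders, charges and any energy named at B3LYP-D3(BJ)/def2-SVP are ours, on the data set's geometries. For the forward direction the calculation gives a barrier of 104.9 kcal/mol in electronic energy at ωB97X-D3/def2-TZVP in the gas phase (above the reactant as the data set optimised it). The two sides differ by a reaction energy of 34.5 kcal/mol in electronic energy at ωB97X-D3/def2-TZVP in the gas phase (between the two sides as the data set optimised them). For the way back the calculation gives a reverse barrier of 70.4 kcal/mol in electronic energy at ωB97X-D3/def2-TZVP in the gas phase (above the products as the data set optimised them together, as one complex).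

The verdicts, item by item. On the height: the blind forecast of 82.0 kcal/mol for the barrier in electronic energy at ωB97X-D3/def2-TZVP in the gas phase (above the reactant as the data set optimised it) came out 22.9 kcal/mol too low. On the new carbon-carbon bond: the blind forecast of 2.05 Å for C4-C2 at the transition state came out 0.07 Å too long, which counts as a hit. On the breaking carbon-carbon bond: the forecast of 2.20 Å for C6-C4 came out 0.56 Å too long. On where the saddle point stands between the two sides: the blind forecast that the transition state would be late does not hold: this is a central transition state.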